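`[CH2:5]=[N+:8]=[N-:4].FC(F)[C:6]#[CH:1]>>FC(F)[C:6]1=[CH:1][CH2:5][N:8]=[N:4]1`

`CC(=O)[CH:5]=[N+:8]=[N-:4].FC(F)[C:6]#[CH:1]>>CC(=O)[C@H:5]1[N:8]=[N:4][C:6](C(F)F)=[CH:1]1`

The pair shown is made of two reactions of a single class: from left to right as drawn, a 1,3-dipolar cycloaddition of a diazo compound to an alkyne each time.

One group separates the two drawings: where the hydrogen member has a hydrogen on C5, the acetyl member has an acetyl group. On the left-hand side of each reaction stand two molecules. One is the diazo compound, a chain of C5, N8 and N4 joined by double bonds, with a formal positive charge on N8 and a formal negative charge on N4; C5 carries two hydrogens in the hydrogen member, and one hydrogen and the acetyl group in the acetyl member. The other is the alkyne, with a triple bond between C1 and C6, a hydrogen on C1 and a difluoromethyl group on C6. On the right-hand side stands one neutral molecule, a ring of five atoms running C5, N8, N4, C6, C1 and back to C5. In both reactions two bonds form: C5-C1 and N4-C6. C5-N8 drops to a single bond, C1-C6 drops to a double bond, and the formal charges on N8 and N4 are gone. The acetyl group is bonded through its carbonyl carbon to C5 on the left-hand side and on the right-hand side: it sits on an atom whose bonds change, and that atom is a ring atom in the acetyl member's product.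

The reaction energies compared are electronic ones, for the gas phase; for both members the reaction energy is taken between the separate, relaxed molecules of the two sides, right-hand side less left-hand side; the structures of reactants and products were optimised once, at B3LYP-D3(BJ)/def2-SVP, and both levels use them; reaction energies are ranked with their signs, the more negative being the lower, and not ranked at 1.0 kcal/mol or less apart. The hydrogen member's reaction energy at B3LYP/def2-SVP amounts to -54.3 kcal/mol, the acetyl member's to -44.4 kcal/mol; the two differ by 9.9 kcal/mol, with the hydrogen member the lower. Taken at B3LYP-D3(BJ)/def2-SVP, the reaction energy is -58.6 kcal/mol in the hydrogen member's case and -49.7 kcal/mol in the acetyl member's: the hydrogen member is lower in reaction energy by 8.9 kcal/mol. Run the acetyl member's reaction forwards and the hydrogen member's backwards, on paper: the energy of that exchange is the acetyl member's reaction energy less the hydrogen member's. From B3LYP/def2-SVP to B3LYP-D3(BJ)/def2-SVP, -4.3 kcal/mol is the shift of the hydrogen member's reaction energy and -5.3 kcal/mol that of the acetyl member's; the difference between the two changes by 1.0 kcal/mol, from +9.9 kcal/mol to +8.9 kcal/mol. For this class the count runs over 329 pairs, which draw on 315 reactions: the median shift of a reaction energy is 6.8 kcal/mol in size, the median change of a difference 0.7 kcal/mol; eight in ten differences change by 1.7 kcal/mol or less; ranking is possible at B3LYP/def2-SVP for 241 pairs: at B3LYP-D3(BJ)/def2-SVP the ranking comes out the same in 218, opposite in 5, too close to call in 18; that count includes this pair. If a further pair from the class is to be judged, no correction is applied: the difference at B3LYP/def2-SVP is taken over at B3LYP-D3(BJ)/def2-SVP, and eight times out of ten that misses by 1.7 kcal/mol or less; the ranking is kept in 218 of 241 ranked pairs; for a single reaction energy the median shift is 6.8 kcal/mol, two times the difference's 0.7 kcal/mol or more; whether either level is right in itself, these counts do not say. Held against that rule, this pair's difference changes by 1.0 kcal/mol, within the rule's 1.7 kcal/mol; the ranking is the same both times: the hydrogen member lies lower at B3LYP/def2-SVP and at B3LYP-D3(BJ)/def2-SVP.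

How often such an estimate holds was counted on some computed cases of the class; for further cases it may hold less often.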